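`C=[C:7]([CH:3]=O)[CH:9]=[C:5](C)C`

I start with the ring in which the bonds change. At the saddle point the reacting atoms C3, C7, C9 and C5 form a ring of four atoms. I read the step off the structures: `C=[C:7]([CH:3]=O)[CH:9]=[C:5](C)C>>C=[C:7]=[CH:9][C:5](C)(C)[CH:3]=O`.

In the reactant `C=[C:7]([CH:3]=O)[CH:9]=[C:5](C)C` the aldehyde carbon C3 hangs on C7. C7 also carries a methylene end and is joined to C9. C9 is doubly bonded to C5, and C5 bears two methyl groups.

In the product `C=[C:7]=[CH:9][C:5](C)(C)[CH:3]=O` the aldehyde carbon sits on C5. So C7-C3 breaks. And C5-C3 forms. The formyl group walks from one end of the three-carbon chain to the other.

What about the chain itself? C5-C9 drops to a single bond. C7-C9 rises to a double bond. C7 keeps its double bond to the methylene end, so it now holds two double bonds in a row. C5 ends with four carbon neighbours.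

That is the whole step: one bond forms, one bond breaks, two bonds change their order. I commit to that and move on to the energy.

I need a convention before any number. Here the level is B3LYP-D3(BJ)/def2-SVP in the gas phase and the energies are given in electronic energy, unless something else is named; a barrier is counted from the minimum at the reactant end of the path. The saddle point and the minima on both sides were optimised there. The other two levels are single points on those geometries.

Now my questions. How high is the barrier for this shift of the formyl group? And what does each change of level do to it?

Now the shifts. In electronic energy in the gas phase, the change from B3LYP-D3(BJ)/def2-SVP to M06-2X/def2-TZVP//B3LYP-D3(BJ)/def2-SVP moves the barrier, counted from the minimum at the reactant end of the path, by 0.9 kcal/mol, which counts as about the same. Next level. In electronic energy in the gas phase, the change from B3LYP-D3(BJ)/def2-SVP to ωB97M-V/def2-TZVP//B3LYP-D3(BJ)/def2-SVP raises the barrier, counted from the minimum at the reactant end of the path, by 2.0 kcal/mol.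

Now the barriers themselves, in the same order of levels. According to the calculation, the barrier in electronic energy above the minimum at the reactant end of the path in the gas phase, always with the saddle point and the minima on both sides as optimised at B3LYP-D3(BJ)/def2-SVP, comes to 75.8 kcal/mol at B3LYP-D3(BJ)/def2-SVP, 76.8 kcal/mol at M06-2X/def2-TZVP and 77.8 kcal/mol at ωB97M-V/def2-TZVP.

The reaction energy gets its own paragraph. How does the product end stand against the reactant end? At the geometry's own level the calculation finds a reaction energy of 16.1 kcal/mol in electronic energy between the minima at the two ends of the path at B3LYP-D3(BJ)/def2-SVP in the gas phase. The next level yields a reaction energy of 13.3 kcal/mol in electronic energy between the minima at the two ends of the path at M06-2X/def2-TZVP//B3LYP-D3(BJ)/def2-SVP in the gas phase. The third level comes out with a reaction energy of 13.3 kcal/mol in electronic energy between the minima at the two ends of the path at ωB97M-V/def2-TZVP//B3LYP-D3(BJ)/def2-SVP in the gas phase.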